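`C/[N:3]=[C:8](\C)[O:2][c:9]1cccc(-c2ccco2)c1`

C9-N3 forms and C9-O2 breaks in this step: `C/[N:3]=[C:8](\C)[O:2][c:9]1cccc(-c2ccco2)c1>>C[N:3]([C:8](C)=[O:2])[c:9]1cccc(-c2ccco2)c1`. The step drawn here, read from left to right, is a Chapman rearrangement.

On the left stands an aryl imidate. C8 carries a methyl group, a single bond to O2 and a double bond to N3, and N3 carries a methyl group of its own. O2 links C8 to C9, a carbon of a benzene ring. The two ring neighbours of C9 each bear a hydrogen. The benzene ring has one other substituent, a furan ring, at the position meta to C9, and the furan is joined through the carbon next to its oxygen.

On the right stands an amide. The aryl carbon C9 passes from O2 to N3. O2-C8 rises to a double bond and C8-N3 drops to a single bond. O2 ends up bound to C8 alone, as a carbonyl oxygen. N3 ends up with three carbon neighbours: its methyl carbon, C8 and C9. C8 is now the carbonyl carbon of an acetyl unit on that nitrogen.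

Every barrier is taken from the reactant at its lowest located minimum; one level serves throughout, B3LYP-D3(BJ)/def2-SVP, and the energies are electronic; the structures are the gas-phase ones throughout, and a solvent model is laid on them in single-point calculations. For this step the calculation gives a barrier of 40.5 kcal/mol in the gas phase and of 38.7 kcal/mol in a conductor-like polarizable continuum model of toluene: a change of -1.8 kcal/mol. Looking at all 151 counted steps of this class, the shift of the barrier has -1.1 kcal/mol as its median and -1.9 kcal/mol to -0.6 kcal/mol as the span of eight in ten; this step is one of the counted; it lies within that span. As for a further step of this class, take 1.1 kcal/mol off the value in the gas phase, and the result estimates that step's barrier in the conductor-like model of toluene, plus or minus 0.8 kcal/mol (so far does the span reach from its median); the margin takes up the spread of the shift: how near a continuum model comes to a real solvent is another matter; at 0.8 kcal/mol the margin is over half of the median's 1.1 kcal/mol: the rule says which way the barrier shifts rather than how far. With this step's own numbers the rule reads 40.5 kcal/mol less 1.1 kcal/mol, or 39.4 kcal/mol, while the conductor-like model of toluene gives 38.7 kcal/mol, so that 0.7 kcal/mol lies between the two, inside the margin; with nothing taken off the gap would be 1.8 kcal/mol.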